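Two reactions stand side by side, the cyclopropyl member `C[B:8](C)[O:3][C:6](C1CC1)=[CH2:4].[CH2:7]=[O:5]>>C[B:8](C)[O:5][CH2:7][CH2:4][C:6](C1CC1)=[O:3]` and the 4-bromophenyl member `C[B:8](C)[O:3][C:6](c1ccc(Br)cc1)=[CH2:4].[CH2:7]=[O:5]>>C[B:8](C)[O:5][CH2:7][CH2:4][C:6](c1ccc(Br)cc1)=[O:3]`. The pair shown is made of two reactions of a single class: each time, from left to right as drawn, an aldol addition of a boron enolate to an aldehyde over a ring of six in which boron passes from the enolate's oxygen to the aldehyde's.

The single change between the two structures is the group on C6: a cyclopropyl group in the cyclopropyl member, a 4-bromophenyl group in the 4-bromophenyl member. The left-hand side of each member holds two molecules. One is a boron enolate, in which C6 carries that group, a double bond to the methylene carbon C4 and a single bond to O3, and O3 is bonded to B8, which bears two methyl groups. The other is formaldehyde, with a double bond between C7 and O5. The right-hand side holds one open-chain molecule, a ketone: C6 is double-bonded to O3 and linked through C4 and C7 to O5, which is bonded to B8. Two bonds are new, C4-C7 and B8-O5, and one is gone, O3-B8. C6-O3 rises to a double bond, while C4-C6 and O5-C7 each drop to a single bond. The changed group sits on C6, itself an atom whose bonds change, on both sides of each reaction. In the cyclopropyl group, the carbon bonded to C6 belongs to a three-membered ring. In the 4-bromophenyl group, it belongs to a benzene ring, and the bromine stands on the ring carbon opposite, three ring bonds away from it.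

The four reaction energies are electronic energies, computed at B3LYP-D3(BJ)/def2-SVP; right-hand side less left-hand side, taken between the separate, relaxed molecules of the two sides: that is either member's reaction energy; in the solvent model no structure is relaxed again: reactants and products stand as optimised in the gas phase; a difference of 1.0 kcal/mol or less is too close to call; above that, the lower reaction energy is the more negative or less positive one. Taken in the gas phase, the reaction energy is -38.7 kcal/mol in the cyclopropyl member's case and -37.0 kcal/mol in the 4-bromophenyl member's; the difference comes to 1.7 kcal/mol, and the lower value belongs to the cyclopropyl member. In a conductor-like polarizable continuum model of toluene the reaction energy of the cyclopropyl member is -38.3 kcal/mol and that of the 4-bromophenyl member -36.5 kcal/mol: the cyclopropyl member is lower in reaction energy by 1.8 kcal/mol. The difference, the 4-bromophenyl member's reaction energy less the cyclopropyl member's, is what a formal exchange would cost or give: the 4-bromophenyl member's reaction forwards together with the cyclopropyl member's backwards. Between the gas phase and the conductor-like model of toluene the shifts in reaction energy are +0.4 kcal/mol for the cyclopropyl member, +0.5 kcal/mol for the 4-bromophenyl member; the difference was +1.7 kcal/mol and becomes +1.8 kcal/mol: a change of 0.1 kcal/mol. Within the class (43 counted pairs from 38 reactions), this change of medium shifts a reaction energy by 0.5 kcal/mol and the difference within a pair by 0.2 kcal/mol, median sizes; in eight pairs out of ten the difference changes by at most 0.6 kcal/mol; of 29 pairs with a lower member in the gas phase, that member is still the lower in the conductor-like model of toluene in 27, the other one in none, and the call is too close in 2; this pair is one of the pairs counted for the class. If a further pair from the class is to be judged, the difference in the gas phase serves as the estimate in the conductor-like model of toluene, to within 0.6 kcal/mol eight times out of ten; the lower member stays the lower in 27 of 29 pairs that can be ranked; for a single reaction energy the median shift is 0.5 kcal/mol: at least twice a difference's 0.2 kcal/mol; the 0.6 kcal/mol reflects how the differences scatter, not how accurate the continuum model is. Carried over unchanged, this pair's difference would be off by 0.1 kcal/mol, within the 0.6 kcal/mol allowed; the cyclopropyl member stays the lower member, in the gas phase and in the conductor-like model of toluene.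

How often such an estimate holds was counted on some computed cases of the class; for further cases it may hold less often.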